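In `C/[CH:6]=[N:3]\N`, the hydrazone of acetaldehyde, C6 carries a methyl group and one hydrogen, and N3, joined to C6 by a double bond, carries an amino group. In `C[CH2:9][N:4]=[O:1]`, nitrosoethane, C9 is a methylene carbon with a methyl group on it, and N4, joined to C9, carries O1 in a nitroso group. The step as drawn is `C/[CH:6]=[N:3]\N.C[CH2:9][N:4]=[O:1]>>C[CH:6]([N:3](N)[N:4]=[O:1])[CH2:9]C`. The steps of one class all share one pattern of changing bonds between the same elements; in this step a carbon-carbon bond forms, a nitrogen-nitrogen bond forms, a carbon-nitrogen bond breaks and a carbon-nitrogen double bond becomes a single bond; the members are steps that start from two molecules, taken from a public data set and computed anew. The class takes in which changing bonds share an atom and leaves out all else in a structure; in size the members go up to 10 non-hydrogen atoms. Two bonds form here and one breaks, and all three lie among the four atoms C6, N3, N4 and C9. C9-N4 breaks, so the ethyl group parts from the nitroso nitrogen. C9-C6 forms, which puts that ethyl group on C6, the imine carbon of the hydrazone. N4-N3 forms, which puts the nitroso group on N3, next to the amino group. C6-N3 drops to a single bond. At the saddle point four of the five labelled atoms form a ring, and the other labelled atom lies outside it. In the product, C6 bears a methyl group, an ethyl group, one hydrogen and N3, and N3 bears C6, the amino group and the nitroso group. The geometries come from B3LYP-D3(BJ)/def2-SVP; the barriers, electronic energies in the gas phase, count from the separated molecules. 57.4 kcal/mol at M06-2X/def2-TZVP, 56.5 kcal/mol at ωB97M-V/def2-TZVP: this step's barrier moves by -0.9 kcal/mol between the two. The 44 steps of its class computed alike show -1.7 kcal/mol in the median for that change, eight of ten between -2.5 kcal/mol and -0.9 kcal/mol: this step lies at the upper edge of that span. Take the barrier at M06-2X/def2-TZVP of a next step computed alike and add the median of its class; the barrier at ωB97M-V/def2-TZVP should lie within 0.8 kcal/mol of that: it held in eight of ten or more of these steps. Taken as it is, this step's barrier at M06-2X/def2-TZVP misses the one at ωB97M-V/def2-TZVP by 0.9 kcal/mol; with the median added it reads 55.7 kcal/mol and misses by 0.8 kcal/mol: within the allowance. This step belongs to the 44 steps counted.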